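`C1CC1[CH2:7][OH:6].COC[C:2](C)=[O:1]>>C1CC1[CH:7]=[O:6].COC[C@@H:2](C)[OH:1]`

`FC(F)[CH2:7][OH:6].COC[C:2](C)=[O:1]>>FC(F)[CH:7]=[O:6].COC[C@H:2](C)[OH:1]`

Each of the two reactions drawn here, read from left to right, is an uncatalysed transfer of two hydrogens from an alcohol to a carbonyl group.

Same in the cyclopropyl member and the difluoromethyl member: the ketone, and every bond change. The ketone has its carbonyl carbon C2 double-bonded to O1, with a methyl group and a methoxymethyl group on C2. The other molecule is a primary alcohol: C7 carries O6, O6 carries H6, and H7 is one of the two hydrogens on C7. H7 leaves C7 for C2: H7-C7 breaks and H7-C2 forms. H6 leaves O6 for O1: O6-H6 breaks and H6-O1 forms. C7-O6 rises to a double bond, and C2-O1 drops to a single bond. What differs is one group, and it sits directly on C7, an atom that loses its bond to H7. In the cyclopropyl member that group is a cyclopropyl ring. The ring has three carbons. In the difluoromethyl member it is a carbon bearing two fluorines and one hydrogen. Products: each alcohol ends up as its aldehyde, with the group still on C7, now the carbonyl carbon. The ketone ends up as a secondary alcohol, with the former H7 on C2 and the former H6 on O1.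

One set of geometries, from B3LYP-D3(BJ)/def2-SVP, serves both kinds of energy, and the harmonic frequencies come from there too; both members' barriers are counted from the separated molecules; at 1.0 kcal/mol or less a gap counts as too close to call; the numbers compared are barriers at B3LYP-D3(BJ)/def2-SVP in the gas phase; the zero-point-corrected energy is the electronic energy plus the zero-point energy of the harmonic vibrations.

In electronic energy the barrier is 18.7 kcal/mol for the cyclopropyl member and 22.0 kcal/mol for the difluoromethyl member; the cyclopropyl member's is the lower by 3.3 kcal/mol.

The cyclopropyl member's barrier stands at 16.0 kcal/mol and the difluoromethyl member's at 19.5 kcal/mol in the zero-point-corrected energy; the cyclopropyl member's is the lower by 3.5 kcal/mol.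

From electronic energy to the zero-point-corrected energy the cyclopropyl member's barrier moves by -2.7 kcal/mol and the difluoromethyl member's by -2.5 kcal/mol; the gap, the difluoromethyl member's barrier less the cyclopropyl member's, goes from +3.3 kcal/mol to +3.5 kcal/mol: a move of 0.2 kcal/mol.

For the 250 pairs counted in this class, which 226 reactions make up, 2.5 kcal/mol is the median size of a barrier's move and 0.2 kcal/mol that of a gap's; eight of ten gaps move by 0.3 kcal/mol or less; of the 136 pairs whose gap is called in electronic energy, the order in the zero-point-corrected energy is the same in 118, the reverse in none and too close to call in 18; this pair is one of those counted.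

As for a further pair of this class, take the gap in electronic energy as the estimate of the gap in the zero-point-corrected energy, usually to within 0.3 kcal/mol; a single barrier is another matter: its median move, 2.5 kcal/mol, is at least twice the gap's, 0.2 kcal/mol; none of these numbers says how accurate the harmonic treatment is.

This pair's gap moves by 0.2 kcal/mol, within the allowance of 0.3 kcal/mol; the order of the two holds, with the cyclopropyl member the lower in electronic energy as in the zero-point-corrected energy.

How often such an estimate holds was counted on some computed cases of the class; for further cases it may hold less often.

B3LYP-D3(BJ)/def2-SVP puts the electronic barriers too low: on the same geometries ωB97M-V/def2-TZVP gives 28.2 kcal/mol for the cyclopropyl member and 32.8 kcal/mol for the difluoromethyl member.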